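`Br[C:2]#[N+:3][O-:4].C[C:5](c1ccc(OC(F)(F)F)cc1)=[S:1]>>C[C@:5]1(c2ccc(OC(F)(F)F)cc2)[O:4][N:3]=[C:2](Br)[S:1]1`

`[CH:2]#[N+:3][O-:4].C[C:5](c1ccc(OC(F)(F)F)cc1)=[S:1]>>C[C@@:5]1(c2ccc(OC(F)(F)F)cc2)[O:4][N:3]=[CH:2][S:1]1`

The pair shown is made of two reactions of a single class: from left to right as drawn, a 1,3-dipolar cycloaddition of a nitrile oxide to a thiocarbonyl group each time.

The bromo member carries a bromine atom on C2 at the position where the hydrogen member carries a hydrogen atom. In each member the left-hand side consists of two separate molecules. One is the nitrile oxide, a chain of C2, N3 and O4 with a triple bond between C2 and N3, a formal positive charge on N3 and a formal negative charge on O4. The other is the thioketone, whose carbon C5 is double-bonded to S1 and bears a methyl group and a phenyl ring with a trifluoromethoxy group in the para position. The right-hand side is one molecule, a five-membered ring of S1, C2, N3, O4 and C5, with no formal charges. Two bonds stand there that the left-hand side lacks: C2-S1 forms and O4-C5 forms. The C2-N3 triple bond drops to a double bond, and the S1-C5 double bond drops to a single bond. The formal charges on N3 and O4 are gone. The changed group stands directly on an atom whose bonds change. On the left-hand side, the bromine or hydrogen atom sits on C2, the end carbon of the nitrile oxide. On the right-hand side, it sits on C2 as the ring carbon between S1 and N3.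

For both members the reaction energy is taken between the separate, relaxed molecules of the two sides, right-hand side less left-hand side; neither the kind of energy nor the level changes: each number is an electronic reaction energy at B3LYP-D3(BJ)/def2-SVP; the same structures, those optimised in the gas phase, are used in both media; a difference of 1.0 kcal/mol or less is too close to call; above that, the lower reaction energy is the more negative or less positive one.

The bromo member has a reaction energy of -42.1 kcal/mol in the gas phase, the hydrogen member one of -36.6 kcal/mol; the difference comes to 5.5 kcal/mol, and the lower value belongs to the bromo member.

In a conductor-like polarizable continuum model of toluene the reaction energy of the bromo member is -41.4 kcal/mol and that of the hydrogen member -35.8 kcal/mol, so that the bromo member lies 5.6 kcal/mol lower.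

Run the hydrogen member's reaction forwards and the bromo member's backwards, on paper: the energy of that exchange is the hydrogen member's reaction energy less the bromo member's.

The shifts from the gas phase to the conductor-like model of toluene are +0.7 kcal/mol (the bromo member) and +0.8 kcal/mol (the hydrogen member); the difference reads +5.5 kcal/mol in the gas phase and +5.6 kcal/mol in the conductor-like model of toluene and so changes by 0.1 kcal/mol.

In this class, where 83 pairs of 59 reactions are counted, by size, reaction energies shift by 1.0 kcal/mol in the median and differences change by 0.1 kcal/mol; eight in ten differences change by no more than 0.5 kcal/mol; of 55 pairs with a lower member in the gas phase, that member is still the lower in the conductor-like model of toluene in 53, the other one in none, and the call is too close in 2; that count includes this pair.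

In the case of one more pair from this class, estimate the difference in the conductor-like model of toluene by the one in the gas phase; eight times out of ten the two lie within 0.5 kcal/mol; the ranking is kept in 53 of 55 ranked pairs; the 0.1 kcal/mol of a difference compares with 1.0 kcal/mol for a reaction energy on its own: at least double; the 0.5 kcal/mol reflects how the differences scatter, not how accurate the continuum model is.

The rule, applied to this pair, misses by 0.1 kcal/mol, within the 0.5 kcal/mol allowed; the ranking is the same both times: the bromo member lies lower in the gas phase and in the conductor-like model of toluene.

How often such an estimate holds was counted on some computed cases of the class; for further cases it may hold less often.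

For steps of this kind the more reliable ωB97M-V/def2-TZVP puts the gas-phase reaction energy about 8 kcal/mol lower than B3LYP-D3(BJ)/def2-SVP does.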